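`COC(=O)[C@:3]12C[C@@H]([Se]C)[C@H:9]([CH:6]=[CH:5]1)[O:2][C:8]2=O`

A methyl ester group sits on C3, and a methylselenyl group on the ring carbon joined to C9, in the reaction `COC(=O)[C@:3]12C[C@@H]([Se]C)[C@H:9]([CH:6]=[CH:5]1)[O:2][C:8]2=O>>COC(=O)[C:3]1=[CH:5][CH:6]=[CH:9][C@H]([Se]C)C1.O=[C:8]=[O:2]`.

The step drawn here, read from left to right, is a retro-Diels-Alder loss of carbon dioxide from the bicyclic adduct of a 2-pyrone and an alkene.

What is the reactant? It is a bicyclic lactone with C3 and C9 as its bridgeheads, and three bridges of two atoms run between them: the alkene carbons C5 and C6, the lactone link of C8 and O2, and a methylene carbon with the selenium-bearing carbon. C8 carries a carbonyl oxygen and is bonded to C3, while O2 joins C8 to C9. C9 carries one hydrogen and C3 none.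

What are the products? One is a cyclohexadiene whose ring holds C3, C5, C6 and C9 with the methylene and selenium-bearing carbons. The other is carbon dioxide, made of C8, O2 and the carbonyl oxygen on C8.

Which bonds change? Two bonds break: C3-C8 and C9-O2. C3-C5 rises to a double bond, and so does C6-C9. C5-C6 drops to a single bond. O2-C8 rises to a double bond.

What then stands at the old bridgeheads? The ester carbon is bonded to an alkene carbon, C3, and the selenium-bearing carbon to another, C9.

The structures are the gas-phase ones throughout, and a solvent model is laid on them in single-point calculations; the level is B3LYP-D3(BJ)/def2-SVP throughout, and the kind of energy is electronic; barriers are heights above the reactant at its lowest located minimum. For this step the calculation gives a barrier of 30.0 kcal/mol in the gas phase and of 27.5 kcal/mol in a conductor-like polarizable continuum model of acetonitrile, and the shift is -2.5 kcal/mol. With 400 steps of this class counted, the shifts centre on a median of -1.8 kcal/mol, with eight of ten inside -2.4 kcal/mol to -0.8 kcal/mol; this step is one of the counted; it lies below that span. Where a further step of this class comes in, to get the barrier in the conductor-like model of acetonitrile, take 1.8 kcal/mol off the one in the gas phase, the margin being 1.0 kcal/mol, the span's greatest distance from the median; the margin tells how well the one medium's barrier can stand in for the other's, nothing on the continuum model's accuracy; more than half of the median shift is margin here (1.0 kcal/mol of 1.8 kcal/mol): the direction carries to a further step, the size much less so. For the step at hand, 30.0 kcal/mol less 1.8 kcal/mol gives 28.2 kcal/mol; the calculation in the conductor-like model of acetonitrile gives 27.5 kcal/mol; the two lie 0.7 kcal/mol apart, inside the margin; with nothing taken off the gap would be 2.5 kcal/mol; a step past the span's end nearer the median may still be inside the margin, which goes by the longer side. B3LYP-D3(BJ)/def2-SVP puts this step's gas-phase barrier too low: on the same geometries ωB97M-V/def2-TZVP gives 37.3 kcal/mol.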